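The question: for the step `CCOC(=O)[C:4]([CH2:9][CH2:6][CH:5]=[CH2:8])=[CH2:7]>>CCOC(=O)[C:4](=[CH2:9])[CH2:7][CH2:8][CH:5]=[CH2:6]`, how high is the barrier, how long are the changing bonds at the transition state, and where on the path does that transition state stand? The forecaster could see the structures, the bonds that change, the level and the medium, and it could see no number of the calculation. As drawn, from left to right, this step is a Cope rearrangement.

Read from the drawing, the six carbons of the chain run C7, C4, C9, C6, C5, C8. C4-C7 and C8-C5 are the double bonds of the reactant, and C6-C9 is the single bond in the middle of the chain. C8-C7 forms and C6-C9 breaks, so the reacting atoms form a ring of six atoms at the transition state. C9-C4 rises to a double bond and C5-C6 rises to a double bond, while C4-C7 and C8-C5 each drop to a single bond. The ester group stands on C4, and the same constitution is drawn on both sides of the arrow.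

The forecaster reasoned that a rearrangement returning the same constitution should balance bond making against bond breaking. It expected the transition state to be central on the path. The forecaster pictured each allyl half as carrying delocalized and partly radical-like density. It reasoned that a conjugating acceptor on the central carbon of an allyl unit should favour a tighter geometry over a loose one. The forecaster concluded that the ester group on C4 should pull the ring toward a compact form, with both the bond to be made and the bond to be broken shorter than in an unsubstituted chain. It expected the two lengths to be nearly equal because the rearrangement should be degenerate. The forecaster assumed that an unsubstituted chain of this type would set the starting value for the barrier. It reasoned that the entropic cost of folding a flexible chain should be part of that value. It judged that the acceptor on C4 should then take a small amount off.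

Now to the calculation. The transition state has a single imaginary frequency of 429i cm-1, and the path has a single stage. Of the stretching of the two forming and breaking bonds in the imaginary mode, C8-C7 makes up 51%. The two ends of the path supply the yardstick, with C6-C9 at 1.55 Å at the reactant end of the path and C8-C7 at 1.55 Å at the product end of the path. For the bond that forms, the calculation places C8-C7 at 1.81 Å at the transition state; the forecast of 1.90 Å for C8-C7 is 0.09 Å longer than the calculated value and counts as a hit. For the bond that breaks, the optimised structure has C6-C9 at 1.81 Å. The forecast of 1.90 Å for C6-C9 is 0.09 Å longer than the calculated value and counts as a hit. C8-C7 at the transition state, 1.81 Å, and C6-C9, 1.81 Å, are about the same.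

The energies are next. The level is M06-2X/def2-TZVP//B3LYP-D3(BJ)/def2-SVP in the gas phase and the energies are given in free energy (harmonic, 1 M), unless something else is named; a barrier is counted from the reactant at its lowest located minimum. Across the arrow stands a 1.1 kcal/mol reaction energy in free energy (harmonic, 1 M) between the separate, relaxed molecules of the two sides at M06-2X/def2-TZVP//B3LYP-D3(BJ)/def2-SVP in the gas phase. The climb to the transition state comes out as a barrier of 32.7 kcal/mol in free energy (harmonic, 1 M) above the reactant at its lowest located minimum at M06-2X/def2-TZVP//B3LYP-D3(BJ)/def2-SVP in the gas phase. The blind forecast of 33.0 kcal/mol for the barrier in free energy (harmonic, 1 M) above the reactant at its lowest located minimum at M06-2X/def2-TZVP//B3LYP-D3(BJ)/def2-SVP in the gas phase lies 0.3 kcal/mol over the calculated value and counts as a hit.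

What remains is how far the bonds have come at the transition state. The bond orders are of Wiberg's kind, in the IAO basis and the charges are IAO charges, at B3LYP-D3(BJ)/def2-SVP. The two bonds that form and break carry a bond order of 0.65 for C8-C7 at the transition state and a bond order of 0.65 for C6-C9. The shifting double bonds show a bond order of 1.33 for C5-C6 and a bond order of 1.27 for C9-C4. Their partners in the chain show a bond order of 1.33 for C8-C5 and a bond order of 1.27 for C4-C7. The atoms of the forming bond carry -0.30 e on C8 at the reactant end of the path and -0.25 e on C8 at the transition state. Its other atom shows -0.25 e on C7 at the reactant end of the path and -0.23 e on C7 at the transition state. C8-C7 has made 67% of its change in bond order, while C6-C9 has made 34% of its change in bond order. At the transition state, C8-C7 is further along than C6-C9. The step has a synchronicity of 0.67 at the transition state. On average the two forming and breaking bonds stand at 50% of their change in bond order at the transition state. The blind forecast that the transition state would be central holds: the transition state is central.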